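`COC(=O)c1ccc([C:1]#[CH:7])cc1.C1CO[BH:9]O1`

Two bonds have to be made, C1-B9 and C7-H9, and one has to be broken, B9-H9, in the reaction `COC(=O)c1ccc([C:1]#[CH:7])cc1.C1CO[BH:9]O1>>COC(=O)c1ccc([C:1](=[CH2:7])[B:9]2OCCO2)cc1`. The step drawn here, read from left to right, is a hydroboration of an alkyne by a free monomeric borane, boron and hydrogen adding to one side over four centres. In the alkyne, C1 and C7 are joined by a triple bond. C1 is the internal carbon: it is bonded to a benzene ring, which carries a methyl ester group para to it. C7 is the terminal carbon and bears one hydrogen. The borane is a five-membered ring of one boron atom, two oxygen atoms and two carbon atoms. The boron atom of that ring is B9, and H9 is the hydrogen on it. In the product, C1 bears both the benzene ring and the boron ring, while C7 has become a methylene end that carries the former H9 beside its original hydrogen. The bond C1-C7 drops to a double bond. H9 thus passes from B9 to C7, and B9 takes up C1. As drawn, the ester group, the benzene ring and the two boron-oxygen bonds of each ring atom pair come through unchanged. The drawings leave the energies and the position of the transition state open. Here the level is B3LYP-D3(BJ)/def2-SVP in the gas phase, energies are told in electronic energy and a barrier is measured from the complex of the two partners, save where something else is named. Bond orders are Wiberg bond orders in the IAO basis. The path has a single stage. Where do C1, B9, C7 and H9 stand near the start of the stretch in which the bonds change? At 4% of the stretch of the path in which the bonds change, the electronic energy at B3LYP-D3(BJ)/def2-SVP in the gas phase is 21.4 kcal/mol above the complex of the two partners, with C1-B9 at 2.39 Å (bond order 0.12), C7-H9 at 2.27 Å (0.00), B9-H9 at 1.20 Å (0.92). Where does the transition state lie? The transition state is reached at 51% of the stretch of the path in which the bonds change. How high is the barrier of this step? The calculation finds a barrier that comes to 39.0 kcal/mol in electronic energy above the complex of the two partners at B3LYP-D3(BJ)/def2-SVP in the gas phase. Beside it stands a barrier that comes to 39.9 kcal/mol in electronic energy above the complex of the two partners at ωB97M-V/def2-TZVP//B3LYP-D3(BJ)/def2-SVP in the gas phase. By how much have the three forming and breaking bonds moved in bond order at the transition state? The three forming and breaking bonds have made 36% of their change in bond order at the transition state, on average: by that measure (under 40% early, over 60% late) it is early; where it lies on the way, in per cent of the stretch, is another measure. With H9 passing from B9 to C7, what do the distances C1-B9, C7-H9 and B9-H9 show beyond the transition state? At 74% of the stretch of the path in which the bonds change, the electronic energy at B3LYP-D3(BJ)/def2-SVP in the gas phase is 20.0 kcal/mol above the complex of the two partners, with C1-B9 at 1.56 Å (bond order 0.78), C7-H9 at 1.16 Å (0.73), B9-H9 at 1.59 Å (0.17). From the point at 74% of that stretch the energy has 62.8 kcal/mol yet to fall to the minimum at the product end of the path. The step has a reaction energy of -42.8 kcal/mol in electronic energy between the minima at the two ends of the path at B3LYP-D3(BJ)/def2-SVP in the gas phase.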